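The bonds to make and break come straight off the drawing: `COC/[CH:1]=[CH:4]/[CH:7]=[CH2:6].CO/[CH:8]=[CH:3]/C#N>>COC[C@H:1]1[CH:4]=[CH:7][CH2:6][C@H:8](OC)[C@H:3]1C#N`. C6-C8 forms and C1-C3 forms, and these two new bonds close a ring of six atoms in the product. No bond breaks outright, yet three drop to a single bond: C4-C1, C6-C7 and C8-C3. C7-C4 rises to a double bond. The methoxymethyl group ends up on C1, the cyano group on C3 and the methoxy group on C8. The step drawn here, read from left to right, is a Diels-Alder reaction.

In the calculation, the saddle point and the minima on both sides were optimised at B3LYP-D3(BJ)/def2-SVP. At the saddle point the reacting atoms form a ring of six atoms, and the transition state is endo. Every other level below is a single point on those same geometries.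

When I pick up a paper, a barrier comes with a level attached. How high is this barrier? How far does the number differ from one level to the next? And how much energy comes out over the whole step? Energies are given in electronic energy at B3LYP-D3(BJ)/def2-SVP in the gas phase and a barrier is counted from the separated molecules, unless something else is named.

Three other levels stand beside the geometry's own. Take them one at a time, the two with the same functional name ahead of the one with a different name. For the first of them, going from B3LYP-D3(BJ)/def2-SVP to B3LYP/6-31G(d)//B3LYP-D3(BJ)/def2-SVP, in electronic energy in the gas phase, raises the barrier, counted from the separated molecules, by 11.6 kcal/mol (this shift includes the effect of dropping the dispersion correction). For the second, going from B3LYP-D3(BJ)/def2-SVP to B3LYP-D3(BJ)/def2-TZVP//B3LYP-D3(BJ)/def2-SVP, in electronic energy in the gas phase, raises the barrier, counted from the separated molecules, by 4.3 kcal/mol. With a new functional name as well as a new basis set, going from B3LYP-D3(BJ)/def2-SVP to PBE0-D3(BJ)/def2-TZVP//B3LYP-D3(BJ)/def2-SVP, in electronic energy in the gas phase, raises the barrier, counted from the separated molecules, by 1.5 kcal/mol.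

Now the barriers themselves, in the same order. The geometry's own level gives a 17.4 kcal/mol barrier at B3LYP-D3(BJ)/def2-SVP in the gas phase, in electronic energy, above the separated molecules. The first single point comes to a 29.0 kcal/mol barrier at B3LYP/6-31G(d)//B3LYP-D3(BJ)/def2-SVP in the gas phase, in electronic energy, above the separated molecules. The second gives a 21.7 kcal/mol barrier at B3LYP-D3(BJ)/def2-TZVP//B3LYP-D3(BJ)/def2-SVP in the gas phase, in electronic energy, above the separated molecules. The third gives an 18.9 kcal/mol barrier at PBE0-D3(BJ)/def2-TZVP//B3LYP-D3(BJ)/def2-SVP in the gas phase, in electronic energy, above the separated molecules.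

What about the energy of the whole step? The geometry's own level puts it at a reaction energy of -39.0 kcal/mol at B3LYP-D3(BJ)/def2-SVP in the gas phase, in electronic energy, between the separate, relaxed molecules of the two sides. The first single point comes to a reaction energy of -28.9 kcal/mol at B3LYP/6-31G(d)//B3LYP-D3(BJ)/def2-SVP in the gas phase, in electronic energy, between the separate, relaxed molecules of the two sides. The second brings a reaction energy of -31.9 kcal/mol at B3LYP-D3(BJ)/def2-TZVP//B3LYP-D3(BJ)/def2-SVP in the gas phase, in electronic energy, between the separate, relaxed molecules of the two sides. The third ends on a reaction energy of -42.4 kcal/mol at PBE0-D3(BJ)/def2-TZVP//B3LYP-D3(BJ)/def2-SVP in the gas phase, in electronic energy, between the separate, relaxed molecules of the two sides.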